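`COC(=O)[C@:7]12[C@@H](C(F)(F)F)[C@H](C)[C@H:8]([CH:1]=[CH:4]1)[O:3][C:6]2=O`

Start with what the drawing of the reactant shows. C7 carries the ester group, and its other neighbours are C4, C6 and the ring carbon that bears the trifluoromethyl group. C8 is bonded to O3, to C1 and to the ring carbon that bears the methyl group, and those two substituted carbons are bonded to each other. C1 and C4 share a double bond. C6 is a carbonyl carbon joined to C7 and to O3, so the lactone bridge of C6 and O3 spans C7 and C8.

The reaction to follow is `COC(=O)[C@:7]12[C@@H](C(F)(F)F)[C@H](C)[C@H:8]([CH:1]=[CH:4]1)[O:3][C:6]2=O>>COC(=O)[C:7]1=[CH:4][CH:1]=[CH:8][C@@H](C)[C@@H]1C(F)(F)F.O=[C:6]=[O:3]`. The step drawn here, read from left to right, is a retro-Diels-Alder loss of carbon dioxide from the bicyclic adduct of a 2-pyrone and an alkene. C7-C6 breaks and C8-O3 breaks, so carbon dioxide leaves and a ring of six carbons remains. C7-C4, C1-C8 and C6-O3 rise to double bonds, and C4-C1 drops to a single bond.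

What should this change look like from the structures alone? The forecaster reasoned that both bonds should lengthen on one path through a single transition state. The forecaster argued that the polar allylic bond C8-O3 should change before C7-C6. That transition state would sit near the middle of the way. The forecaster reasoned that a new conjugated diene and the departure of a very stable small molecule should give the reaction a strong driving force, and that this should bear on the height of the barrier.

The path comes next. How many stages does it run in? The blind forecast that the path would run in one stage holds: the path runs in one stage.

What follows is electronic energy at B3LYP-D3(BJ)/def2-SVP in the gas phase wherever nothing else is named, with each barrier counted from the minimum at the reactant end of the path. The bond orders are of Wiberg's kind, in the IAO basis and the charges are IAO charges. For C7-C6 and C8-O3, 26% into the stretch of the path in which the bonds change, the electronic energy at B3LYP-D3(BJ)/def2-SVP in the gas phase stands at 22.1 kcal/mol above the minimum at the reactant end of the path; C7-C6 is 1.65 Å long (bond order 0.80), C8-O3 is 1.86 Å long (0.63).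

Where does the transition state lie? The transition state comes at 52% of the stretch of the path in which the bonds change. The blind forecast that the transition state would be central holds: the two breaking bonds have made 56% of their change in bond order at the transition state, on average: by that measure (under 40% early, over 60% late) it is central; where it lies on the way, in per cent of the stretch, is another measure.

And do C8-O3 and C7-C6 change together or one after the other? The blind forecast that C8-O3 would change before C7-C6 along the path has the numbers leaning for it: they put C8-O3 ahead, though not by enough on every measure for a firm call. For each bond, C8-O3 is half changed at 41% of the stretch of the path in which the bonds change, and C7-C6 is half changed at 55% of that stretch.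

How high is the barrier? The calculation gives a barrier of 38.6 kcal/mol in electronic energy above the minimum at the reactant end of the path at ωB97M-V/def2-TZVP//B3LYP-D3(BJ)/def2-SVP in the gas phase. Beside it stands a barrier of 31.7 kcal/mol in electronic energy above the minimum at the reactant end of the path at B3LYP-D3(BJ)/def2-SVP in the gas phase. The blind forecast of 33.0 kcal/mol for the barrier in electronic energy above the minimum at the reactant end of the path at B3LYP-D3(BJ)/def2-SVP in the gas phase came out 1.3 kcal/mol too high, which counts as a hit.

What remains of the bridge past the saddle point? Once more for C7-C6 and C8-O3, 73% into the stretch of the path in which the bonds change, the electronic energy at B3LYP-D3(BJ)/def2-SVP in the gas phase stands at 24.8 kcal/mol above the minimum at the reactant end of the path; C7-C6 is 2.15 Å long (bond order 0.23), C8-O3 is 2.23 Å long (0.11). The point at 73% of that stretch is not the path's end: its energy stands 35.9 kcal/mol above the minimum at the product end of the path. The step has a -11.1 kcal/mol reaction energy in electronic energy between the minima at the two ends of the path at B3LYP-D3(BJ)/def2-SVP in the gas phase.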